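A: Start with the reactant, `[H]/N=C\[C@H:7]1[C-:1](C)[N+:5]1=[CH2:6]`. It holds a ring of three atoms, C1, N5 and C7. C1 is drawn with a negative formal charge and bears a methyl group. N5 is drawn with a positive formal charge and holds a double bond to the methylene carbon C6. C7 bears the side chain that ends in an imine nitrogen with its hydrogen.

B: And the product?

A: `[H]/N=C\[CH:7]=[C:1](/C)[N:5]=[CH2:6]`. The ring is gone and both formal charges are gone with it. One bond is cut, C7-N5 breaks. In the drawings C1-C7 rises to a double bond. The open chain then runs from the imine end through C7 and C1 to N5 and C6.

B: What about C6-N5? It is drawn double on both sides.

A: The drawings leave that bond as it is, and I give it no word of my own.

B: One molecule in, one molecule out, one bond cut. Before anything is worked out for this case, what can we lean on for the height of the climb?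

A: A card of statistics over related reactions, and here is what it rests on.

The members of the class share this much: C7-N5 breaks, and C1-C7 and C6-N5 change their bond order, from one reactant molecule, in the RGD1 data set, computed anew at B3LYP-D3(BJ)/def2-SVP. Nothing else is shared by rule.

The numbers of the class are counted over 33 of the reactions of this class from the RGD1 data set that we have computed anew, drawn by lot, each with a path of our own that joins its two ends.

B: Before I take a number from it, how close does such a card come for its own members?

A: First the convention: energies are given in electronic energy at ωB97M-V/def2-TZVP//B3LYP-D3(BJ)/def2-SVP in the gas phase, unless something else is named, and a barrier is counted from the minimum at the reactant end of the path. Tested on itself, the card shows a mean absolute error of 2.7 kcal/mol for the card's own estimate of the barrier in electronic energy (the median of the other members), each member left out in turn.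

B: Then the anchor. Where does the middle of the class lie, and how wide is the spread?

A: The card has a median barrier of the class of 10.2 kcal/mol in electronic energy above the minimum at the reactant end of the path. Around it stand a 10th-percentile barrier of the class of 7.0 kcal/mol and a 90th-percentile barrier of the class of 16.2 kcal/mol.

B: And the energy between the two ends, over the class?

A: There the card gives a median reaction energy of the class of -50.7 kcal/mol in electronic energy.

B: Now our own molecule. What does the card say for it, and how did that turn out?

A: For this reaction, the class card's estimate of 10.2 kcal/mol for the barrier in electronic energy above the minimum at the reactant end of the path at ωB97M-V/def2-TZVP//B3LYP-D3(BJ)/def2-SVP in the gas phase, made without this reaction, came out 0.9 kcal/mol too high.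

B: Give me the case's own energies, then.

A: The calculation finds a barrier of 9.3 kcal/mol in electronic energy above the minimum at the reactant end of the path at ωB97M-V/def2-TZVP//B3LYP-D3(BJ)/def2-SVP in the gas phase. For the whole step it yields a reaction energy of -59.2 kcal/mol in electronic energy between the minima at the two ends of the path at ωB97M-V/def2-TZVP//B3LYP-D3(BJ)/def2-SVP in the gas phase.

B: Where on the path does the saddle point sit?

A: According to the computed path, this is an early transition state.

B: The lengths remain. How long is the breaking bond at the saddle points of the class?

A: The card spans a 10th-percentile C7-N5 length of 1.73 Å at the transition states of the class and a 90th-percentile C7-N5 length of 1.93 Å.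

B: And for our ring, where the reacting atoms form a ring of three atoms at the saddle point?

A: As for the length, the class card's estimate of 1.84 Å for C7-N5 at the transition state, made without this reaction, came out 0.15 Å too long. The optimised saddle point itself has C7-N5 measuring 1.69 Å at the transition state.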